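Which groups sit at the reacting atoms of this step, and which bonds change? Let us read it from the drawing: `CO[B:8](OC)[CH2:3]/[CH:6]=[CH:2]\C.FC[CH:4]=[O:7]>>CO[B:8](OC)[O:7][C@H:4](CF)[C@H:2](C)[CH:6]=[CH2:3]`. As drawn, from left to right, this step is an allylboration of an aldehyde.

On the left, the boron compound has B8 carrying two methoxy groups and bonded to the methylene carbon C3. C3 is joined to C6, and C6 is double-bonded to C2, which carries a methyl group and one hydrogen. The methyl group and C3 are drawn on the same side of the C2-C6 double bond. The other molecule is fluoroacetaldehyde: C4 is its carbonyl carbon, double-bonded to O7, and it carries one hydrogen and a fluoromethyl group.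

On the right stands one molecule. C2-C4 is a new bond and B8-O7 is a new bond, while C3-B8 is lost. C2-C6 drops to a single bond, C6-C3 rises to a double bond, and O7-C4 drops to a single bond. C3 is now the methylene end of a vinyl group on C2. C2 bears that vinyl group, the methyl group, C4 and a hydrogen; C4 bears O7, the fluoromethyl group, C2 and a hydrogen. Both are stereocentres, each with its configuration drawn. B8 carries O7 and the two methoxy groups.

One set of geometries, optimised at B3LYP-D3(BJ)/def2-SVP, serves both levels; the energies are electronic, in the gas phase; by reaction energy is meant the difference between the separate, relaxed molecules of the two sides. From B3LYP-D3(BJ)/def2-SVP to B3LYP-D3(BJ)/def2-TZVP this step's reaction energy goes from -48.4 kcal/mol to -42.3 kcal/mol: a shift of +6.1 kcal/mol. Within the class, over 98 counted steps, shifts run from +5.1 kcal/mol to +6.9 kcal/mol in eight cases of ten, with a median of +6.1 kcal/mol; among those counted, this step lies inside that span. For a further step of this class, the class's rule gives that step's reaction energy at B3LYP-D3(BJ)/def2-TZVP as the one at B3LYP-D3(BJ)/def2-SVP plus 6.1 kcal/mol, give or take 1.0 kcal/mol, as far as that span reaches from the median; the margin tells how well the one level can stand in for the other in this class, not how accurate either is. On this step -48.4 kcal/mol plus 6.1 kcal/mol gives -42.3 kcal/mol, which is the value computed at B3LYP-D3(BJ)/def2-TZVP to the tenth.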